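Start with the groups in the drawing: `C/[N+:5]([CH2-:3])=[CH:4]\[C:2](C)=O.C[C:8](CC#N)=[CH2:6]>>C[N:5]1[CH2:3][CH2:6][C@:8](C)(CC#N)[C@H:4]1[C:2](C)=O`. Partner A is `[CH2-:3]/[N+:5](C)=[CH:4]/[C:2](C)=O`, which bears C2, C3, C4 and N5, and partner B is `[CH2:6]=[C:8](C)CC#N`, which bears C6 and C8. On partner A, N5 carries a methyl group, C3 is a plain methylene end, and C4 carries one hydrogen and an acetyl group, joined through C2. On partner B, C6 is a plain methylene end, while C8 carries a methyl group and a cyanomethyl group.

The step drawn here, read from left to right, is a 1,3-dipolar cycloaddition of an azomethine ylide to an alkene. Two bonds form, C3-C6 and C4-C8, and C8-C6 and C4-N5 each drop to a single bond. The product is a five-membered ring with one nitrogen in it.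

Do the pair bearing the groups, C4 and C8, and the pair of methylene ends, C3 and C6, reach the same distance at the transition state? The optimised structure, of endo shape and with the acetyl carbonyl group s-cis to C4-N5, answers plainly: C3-C6 at the transition state, 2.16 Å, is shorter than C4-C8, 2.60 Å. For scale, compare C3-C6 at 1.54 Å at the product end of the path and C4-C8 at 1.59 Å.

How far has each bond come? The charges are IAO charges and the bond orders are of Wiberg's kind, in the IAO basis, at B3LYP-D3(BJ)/def2-SVP. The bond order of C3-C6 at the transition state, 0.40, is larger than that of C4-C8, 0.22. On average the two forming bonds stand at 32% of their change in bond order at the transition state. The old double bond C8-C6 shows a C8-C6 bond order of 1.53, and partner A has a C3-N5 bond order of 1.34 beside a C4-C2 bond order of 1.19. The path has a single stage, and the saddle point is early.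

Now the energies. The level is ωB97X-D/def2-TZVP//B3LYP-D3(BJ)/def2-SVP in the gas phase, the energies are given in enthalpy and a barrier is counted from the complex of the two partners, unless something else is named. What does it cost to bend each partner into shape? The electronic distortion energy of partner A at B3LYP-D3(BJ)/def2-SVP in the gas phase, 10.7 kcal/mol, and that of partner B, 10.0 kcal/mol, are about the same. Against that cost stands an electronic interaction energy of -22.2 kcal/mol between the two distorted partners at the transition state at B3LYP-D3(BJ)/def2-SVP in the gas phase.

How high is the step, then? The calculation finds a barrier of 13.0 kcal/mol in enthalpy above the complex of the two partners at ωB97X-D/def2-TZVP//B3LYP-D3(BJ)/def2-SVP in the gas phase. And where does it end? The ring closes with a reaction energy of -37.6 kcal/mol in enthalpy between the minima at the two ends of the path at ωB97X-D/def2-TZVP//B3LYP-D3(BJ)/def2-SVP in the gas phase.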